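`Cl[C:9]1=[CH:6][CH:2]=[CH:4]C1.O=C/[CH:5]=[CH:8]/Cl`

I start with what stays put. The partner is the same in both reactions, `O=C/[CH:5]=[CH:8]/Cl`. C5 carries the aldehyde group and C8 carries a chlorine. The other molecule is a five-membered ring with the diene C9, C6, C2, C4. A methylene carbon links C4 back to C9. In both reactions two bonds form, C9-C5 and C4-C8. C6-C2 rises to a double bond. C9-C6, C2-C4 and C5-C8 each drop to a single bond. The reacting atoms form a ring of six atoms at the transition state, endo in both, and in both the aldehyde's carbonyl group is s-cis to the C5-C8 double bond.

Now the one change. In `Cl[C:9]1=[CH:6][CH:2]=[CH:4]C1` the group on C9 is a chlorine. In `CC[C:9]1=[CH:6][CH:2]=[CH:4]C1` it is an ethyl group. I note where that sits. C9 is itself a reacting atom, and the new bond C9-C5 forms right there. The group stands directly on a bond-making carbon and at one end of the diene.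

So I have questions. What does the swap do to the barrier? Does anything show at C9-C5? Does anything show at C4-C8, at the other end of the diene? What happens on C9 itself?

I need an energy now. Barriers are counted from the separated molecules; unless something else is named they are given in electronic energy, in the gas phase, at ωB97M-V/def2-TZVP//B3LYP-D3(BJ)/def2-SVP. I take chloro to ethyl. Going from the chloro member to the ethyl member lowers the barrier in electronic energy above the separated molecules at ωB97M-V/def2-TZVP//B3LYP-D3(BJ)/def2-SVP in the gas phase by 1.3 kcal/mol, from 13.3 kcal/mol to 12.0 kcal/mol.

Next I look inside each transition state. By bond order is meant the Wiberg bond order in the IAO basis, by charge the IAO charge, at B3LYP-D3(BJ)/def2-SVP. Where on the path do I stand? The transition state is early in both members.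

I go to the bond at the changed atom and set it beside its partner bond. Which of the two new bonds has come further in each member? At the transition state of the chloro member, C4-C8 is further along than C9-C5, and at the transition state of the ethyl member, C9-C5 is less advanced than C4-C8.

Now member against member, bond by bond, and then the atoms at the far side of the new ring. The two members are about the same in the share of its change in bond order that C9-C5 has made, the share of its change in bond order that C4-C8 has made, the charge on C4, the charge on C5 and the charge on C8, all at the transition state.

I turn to the atom that carries the group. What charge sits on C9? The charge on C9 at the transition state of the ethyl member, 0.06 e, is more positive than that at the transition state of the chloro member, 0.01 e.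

Where does each step end? The chloro member gives `O=C[C@@H:5]1[C@@H:8](Cl)[C@@H:4]2[CH:2]=[CH:6][C@@:9]1(Cl)C2`, and the ethyl member gives `CC[C@@:9]12[CH:6]=[CH:2][C@@H:4](C1)[C@@H:8](Cl)[C@@H:5]2C=O`. C9 holds four single bonds in both. The chloro member comes to a reaction energy of -31.4 kcal/mol in electronic energy between the separate, relaxed molecules of the two sides at ωB97M-V/def2-TZVP//B3LYP-D3(BJ)/def2-SVP in the gas phase for the chloro member. The ethyl member comes to a reaction energy of -30.4 kcal/mol in electronic energy between the separate, relaxed molecules of the two sides at ωB97M-V/def2-TZVP//B3LYP-D3(BJ)/def2-SVP in the gas phase for the ethyl member.

I take one more look at the barrier. The barrier in electronic energy above the separated molecules at B3LYP-D3(BJ)/def2-SVP in the gas phase for the chloro member, 6.4 kcal/mol, and that for the ethyl member, 5.5 kcal/mol, are about the same.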